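In `C/[N+:8]([CH2-:3])=[CH:1]/[C:2](C)=O`, the nitrogen N8 carries a methyl group and a formal positive charge and stands between the two carbons that react. C3 is a methylene end with the formal negative charge, bonded to N8 and to two hydrogens. C1 is joined to N8 by a double bond and bears one hydrogen and an acetyl group, whose carbonyl carbon is C2. In `CC(C)[C:4]#[CH:5]`, the triple bond joins C4 and C5: C5 is the terminal carbon, with one hydrogen, and C4 bears an isopropyl group. The reaction as drawn is `C/[N+:8]([CH2-:3])=[CH:1]/[C:2](C)=O.CC(C)[C:4]#[CH:5]>>CC(C)[C:4]1=[CH:5][C@@H:1]([C:2](C)=O)[N:8](C)[CH2:3]1`. As drawn, from left to right, this step is a 1,3-dipolar cycloaddition of an azomethine ylide to an alkyne. Two bonds form, C1-C5 and C3-C4, and no bond is drawn as breaking. C1 is thereby linked to the alkyne carbon that bears hydrogen, and C3 to the one that bears the isopropyl group. The atoms C1, C5, C4, C3 and N8 make up a five-membered ring, in which C4 and C5 are joined by a double bond and N8 carries no formal charge, with single bonds to C1 and C3. The acetyl group remains on C1, the isopropyl group on C4 and the methyl group on N8.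

The path can now be followed from the reactant end. The setting, unless another is named: electronic energy, B3LYP-D3(BJ)/def2-SVP, the gas phase, with a barrier measured from the complex of the two partners. The charges are IAO charges and the bond orders are of Wiberg's kind, in the IAO basis. The atoms to look at are the pairs C1 and C5, and C3 and C4: at 3% of the stretch of the path in which the bonds change, the electronic energy at B3LYP-D3(BJ)/def2-SVP in the gas phase is 8.0 kcal/mol above the complex of the two partners, with C1-C5 at 2.78 Å (bond order 0.05), C3-C4 at 2.74 Å (0.06). Where does the transition state lie? 33% of the stretch of the path in which the bonds change lies before the transition state. How high is that saddle point? The calculation arrives at a barrier that comes to 12.7 kcal/mol in electronic energy above the complex of the two partners at B3LYP-D3(BJ)/def2-SVP in the gas phase. Beside it stands a barrier that comes to 14.2 kcal/mol in electronic energy above the complex of the two partners at ωB97M-V/def2-TZVP//B3LYP-D3(BJ)/def2-SVP in the gas phase. How far have the two forming bonds come in bond order at the transition state? The two forming bonds have made 24% of their change in bond order at the transition state, on average: by that measure (under 40% early, over 60% late) it is early; where it lies on the way, in per cent of the stretch, is another measure. The path runs in one stage.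

Beyond the saddle point, the atoms to look at are again C1, C5, C3 and C4: at 99% of the stretch of the path in which the bonds change, the electronic energy at B3LYP-D3(BJ)/def2-SVP in the gas phase is 42.6 kcal/mol below the complex of the two partners, with C1-C5 at 1.61 Å (bond order 0.93), C3-C4 at 1.54 Å (0.98). At 99% of that stretch the path is not yet at its end: the energy there lies 14.2 kcal/mol above the minimum at the product end of the path. The whole step has a reaction energy that comes to -56.8 kcal/mol in electronic energy between the minima at the two ends of the path at B3LYP-D3(BJ)/def2-SVP in the gas phase.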